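`CC(C)=[CH:9][NH:8]C.O=[C:4]=[O:2]`

How high is the barrier when carbon dioxide meets this enamine, and what margin do I keep on a further step of its class?

Start with the ring of four reacting atoms at the saddle point, N8, C9, O2 and C4: every bond that changes in this step lies in it. The reaction as drawn is `CC(C)=[CH:9][NH:8]C.O=[C:4]=[O:2]>>CC(C)=[CH:9][O:2][C:4](=O)[NH:8]C`. The steps classed with this one are steps that start from two molecules, taken from a public data set and computed anew; they share one pattern of bonds with it: a carbon-nitrogen bond forms, a carbon-oxygen bond forms, a carbon-nitrogen bond breaks and a carbon-oxygen double bond becomes a single bond. For the class it counts which bonds change and which of them share an atom, nothing else in the molecules; no member has more than 10 non-hydrogen atoms.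

Now take the two molecules in turn. The first is an enamine: N8 carries a methyl group, one hydrogen and C9, and C9 carries one hydrogen and a double bond to a carbon with two methyl groups. The second is carbon dioxide, where C4 is doubly bonded to O2 and to a second oxygen. Both reactants are drawn neutral, with no formal charge on any atom.

Four bonds are involved. C4-N8 forms and C9-O2 forms. N8-C9 breaks. C4-O2 drops to a single bond. The nitrogen and the alkene carbon that were joined in the enamine now stand on separate ends of the former carbon dioxide unit.

The product is a carbamate. C4 now bears N8, O2 and a doubly bonded oxygen; N8 bears C4, its methyl group and its hydrogen; O2 links C4 to C9; and C9 bears O2 where it bore N8.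

Measured from the separated molecules, the two barriers share one level, B3LYP-D3(BJ)/def2-SVP, which also gave geometries and harmonic frequencies; each gas counts as ideal, 1 atm, 298.15 K; in this class two molecules meet at the saddle point. Zero-point energy, thermal enthalpy and entropy all change on the way up; the first two changes, and minus the temperature times the third, make the electronic barrier a free energy of activation. For this step the calculation gives 62.0 kcal/mol in electronic energy and 73.2 kcal/mol in free energy: its correction is +11.2 kcal/mol. The entropy term alone comes to +11.4 kcal/mol: at the saddle point two molecules move as one unit, and free motion has turned into vibration. Counted over 120 of the class's steps, the correction has a median of +14.0 kcal/mol; the middle four fifths reach from +11.8 kcal/mol to +15.4 kcal/mol; the step told here lies under that range. With 14.0 kcal/mol added, the electronic barrier met the barrier in free energy within 2.2 kcal/mol in at least four of five counted steps; the same serves for a further step of the class. Here: 62.0 kcal/mol plus 14.0 kcal/mol makes 76.0 kcal/mol, against 73.2 kcal/mol computed: 2.8 kcal/mol apart, outside the margin.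

How often such an estimate holds was counted on some computed cases of the class; for further cases it may hold less often.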